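`C1CC1[C:7](C1CC1)=[CH:1][CH2:3][N:6]=[N+:8]=[N-:5]>>C1CC1[C:7](C1CC1)([N:5]=[N+:8]=[N-:6])[CH:1]=[CH2:3]`

`N#C[C:7](C#N)=[CH:1][CH2:3][N:6]=[N+:8]=[N-:5]>>N#C[C:7](C#N)([CH:1]=[CH2:3])[N:5]=[N+:8]=[N-:6]`

Taken from left to right as drawn, the one reaction is a [3,3]-sigmatropic shift of an allylic azide (Winstein rearrangement) and so is the other.

One kind of group differs between the two structures: the cyclopropyl member has two cyclopropyl groups on C7, where the cyano member has two cyano groups. The left-hand side of each reaction is an allylic azide. Its azide chain, N6, N8 and N5 in that order, is attached through N6 to the methylene carbon C3; C3 is bonded to C1, and C1 carries a double bond to C7, the carbon that bears the two varied groups. The right-hand side of each reaction is an isomer of that azide: the chain is attached to C7 through N5, N6 is its terminal atom, and C1 and C3 make up a vinyl group on C7. In both members N5-C7 forms and N6-C3 breaks. C3-C1 rises to a double bond and C1-C7 drops to a single bond. The varied groups stand on C7 on each side. That carbon is an atom whose bonds change: on the left-hand side it holds the double bond to C1, and on the right-hand side it holds the new bond to N5 as well as the single bond to C1.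

Neither the kind of energy nor the medium changes: each number is an electronic reaction energy in the gas phase; one definition serves both members: right-hand side less left-hand side, taken between the reactant and the product, each at its lowest located minimum; which member has the lower, that is the more negative, reaction energy is said only for differences above 1.0 kcal/mol; reactants and products keep the structures optimised at B3LYP-D3(BJ)/def2-SVP, at whichever level their energy is computed.

The cyclopropyl member has a reaction energy of 1.8 kcal/mol at B3LYP-D3(BJ)/def2-SVP, the cyano member one of 14.6 kcal/mol: a difference of 12.8 kcal/mol, and the cyclopropyl member lies lower.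

At B3LYP-D3(BJ)/def2-TZVP the cyclopropyl member shows a reaction energy of 2.6 kcal/mol, the cyano member one of 14.5 kcal/mol, so that the cyclopropyl member lies 11.9 kcal/mol lower.

Subtracting the cyclopropyl member's reaction energy from the cyano member's gives the energy of a formal exchange: the cyano member's reaction forwards, the cyclopropyl member's backwards.

Between B3LYP-D3(BJ)/def2-SVP and B3LYP-D3(BJ)/def2-TZVP the shifts in reaction energy are +0.8 kcal/mol for the cyclopropyl member, -0.1 kcal/mol for the cyano member: the difference goes from +12.8 kcal/mol to +11.9 kcal/mol, a change of 0.9 kcal/mol.

The count for this class covers 106 pairs built from 82 reactions: one reaction energy shifts by 0.3 kcal/mol and a pair's difference by 0.4 kcal/mol (median sizes); in eight pairs out of ten the difference changes by 0.9 kcal/mol at most; a lower member can be named at B3LYP-D3(BJ)/def2-SVP in 82 pairs: at B3LYP-D3(BJ)/def2-TZVP the same member is lower in 80, the other in none, and the call is too close in 2; that count includes this pair.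

On a further pair from this class, the difference at B3LYP-D3(BJ)/def2-SVP serves as the estimate at B3LYP-D3(BJ)/def2-TZVP, to within 0.9 kcal/mol eight times out of ten; the lower member stays the lower in 80 of 82 pairs that can be ranked; here the difference is no steadier than a single reaction energy, whose median shift is 0.3 kcal/mol against 0.4 kcal/mol; whether either level is right in itself, these counts do not say.

The rule, applied to this pair, misses by 0.9 kcal/mol, within the 0.9 kcal/mol allowed; and the cyclopropyl member keeps the lower reaction energy from B3LYP-D3(BJ)/def2-SVP to B3LYP-D3(BJ)/def2-TZVP.

How often such an estimate holds was counted on some computed cases of the class; for further cases it may hold less often.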